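The bonds that have to change in `Cl/[CH:3]=[C:6](\c1ccccc1)[CH+:1][CH:9]=[CH2:8]>>Cl[C@H:3]1[CH2:8][CH+:9][CH:1]=[C:6]1c1ccccc1` are C8-C3, which forms, and C8-C9 and C6-C3, each of which drops to a single bond. As drawn, from left to right, this step is a 4 pi electrocyclic ring closure of a pentadienyl cation. No bond between two atoms of the chain breaks outright, and no atom leaves it. The reactant is an open-chain carbocation whose five reacting carbons run in the order C3, C6, C1, C9, C8. C3 stands at one end of this chain and bears the chlorine atom and one hydrogen. C8 stands at the other end as a methylene end with two hydrogens. C6 bears the phenyl group and has no hydrogen. C1 bears one hydrogen and the formal positive charge, and it lies between the two double bonds of the chain, C6-C3 on one side and, one atom further on through C9, C8-C9 on the other. C9 bears one hydrogen. As drawn, the chlorine atom and the phenyl group stand on the same side of the C6-C3 double bond. The two ends of the chain are the atoms that become joined, and the phenyl group and the chlorine atom stay on the carbons that bear them. The product has a new five-membered carbon ring. In it, C3 is a stereocentre bearing chlorine and hydrogen, C8 is a ring methylene, C9 bears the formal positive charge, and the ring double bond joins C1 to C6, which still bears the phenyl group. Counted from the reactant at its lowest located minimum: electronic energies, gas phase, geometries from B3LYP-D3(BJ)/def2-SVP throughout. -0.9 kcal/mol: by so much this step's barrier moves from M06-2X/def2-TZVP, 10.2 kcal/mol, to ωB97M-V/def2-TZVP, 9.3 kcal/mol. The 87 steps of its class computed alike show -1.2 kcal/mol in the median for that change, eight of ten between -1.7 kcal/mol and -0.7 kcal/mol: this step lies inside that span. The barrier at M06-2X/def2-TZVP with the class's median added came within 0.5 kcal/mol of the barrier at ωB97M-V/def2-TZVP in eight of ten or more of these steps: allow for as much on a next step of the class. For this step the sum is 9.0 kcal/mol and the barrier at ωB97M-V/def2-TZVP 9.3 kcal/mol: 0.3 kcal/mol apart, within the allowance; with nothing added the two barriers lie 0.9 kcal/mol apart; this step is itself among the 87 steps counted.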